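What could a forecaster see in this case, and what not? It had the drawn structures, the two bonds that change, the level, the medium and what was asked; it had no number from the calculation. The reaction as drawn is `C1CC[S:3]C1.Fc1ccc([CH2:7][Br:2])cc1>>Fc1ccc([CH2:7][S+:3]2CCCC2)cc1.[Br-:2]`. The step drawn here, read from left to right, is a bimolecular alkylation of a sulfide by an alkyl halide to a sulfonium salt. Partner A is `C1CC[S:3]C1`, which bears S3, and partner B is `Fc1ccc([CH2:7][Br:2])cc1`, which bears Br2 and C7. Partner A is a saturated ring of five atoms, four carbons and one sulfur. Partner B carries a fluorine on a benzene ring, opposite a methylene group. In that methylene group, C7 is joined to Br2. S3-C7 forms and C7-Br2 breaks in the same step. The left side of the drawing is neutral, and the right side holds a cation and a bromide anion.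

The forecaster reasoned that S3 should attack C7 from the side opposite Br2. It reasoned that both bonds should change in one concerted event. The forecaster thought that the benzylic position should help and that bromide should be a good leaving group. It judged that the polar medium should stabilise the charges as they separate. It argued that a neutral nucleophile should have to build bonding before the charge separation would be paid for. The forecaster inferred a figure for the barrier in enthalpy from these points. The forecaster expected C7-Br2 to be clearly stretched at the transition state. It reasoned that the large sulfur atom should keep S3-C7 long at that point. It concluded that both bonds should be equally partial, so that the transition state should be central.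

Now to the energies. Barriers are counted from the separated molecules; unless something else is named they are given in enthalpy, in a conductor-like polarizable continuum model of acetonitrile, at ωB97M-V/def2-TZVP//B3LYP-D3(BJ)/ma-def2-SVP (with p functions on hydrogen); the geometries were optimised in that medium too. Between the two sides lies a -6.1 kcal/mol reaction energy in enthalpy between the separate, relaxed molecules of the two sides at ωB97M-V/def2-TZVP//B3LYP-D3(BJ)/ma-def2-SVP (with p functions on hydrogen) in a conductor-like polarizable continuum model of acetonitrile. The calculation gives a barrier of 11.6 kcal/mol in enthalpy above the separated molecules at ωB97M-V/def2-TZVP//B3LYP-D3(BJ)/ma-def2-SVP (with p functions on hydrogen) in a conductor-like polarizable continuum model of acetonitrile. The blind forecast of 17.0 kcal/mol for the barrier in enthalpy above the separated molecules at ωB97M-V/def2-TZVP//B3LYP-D3(BJ)/ma-def2-SVP (with p functions on hydrogen) in a conductor-like polarizable continuum model of acetonitrile was 5.4 kcal/mol too high. Of the two partners, the electronic distortion energy of partner A at B3LYP-D3(BJ)/ma-def2-SVP (with p functions on hydrogen) in a conductor-like polarizable continuum model of acetonitrile, 0.2 kcal/mol, is smaller than that of partner B, 13.9 kcal/mol. Opposing these costs stands an electronic interaction energy of -12.3 kcal/mol between the two distorted partners at the transition state at B3LYP-D3(BJ)/ma-def2-SVP (with p functions on hydrogen) in a conductor-like polarizable continuum model of acetonitrile. In the frontier orbitals, the gap from the HOMO of partner B to the LUMO of partner A at B3LYP-D3(BJ)/ma-def2-SVP (with p functions on hydrogen), 7.4 eV, is larger than the gap from the HOMO of partner A to the LUMO of partner B at B3LYP-D3(BJ)/ma-def2-SVP (with p functions on hydrogen), 4.6 eV.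

What do the optimised geometries say of the two changing bonds? The saddle point has an angle S3-C7-Br2 of 160° at the transition state. The optimised structures place S3-C7 at 1.86 Å at the product end of the path and S3-C7 at 2.67 Å at the transition state. The forecast of 2.50 Å for S3-C7 was 0.17 Å too short. On the side of the leaving atom they place C7-Br2 at 2.02 Å at the reactant end of the path and C7-Br2 at 2.62 Å at the transition state. The forecast of 2.48 Å for C7-Br2 was 0.14 Å too short, which counts as a hit.

How far have the two bonds come in electronic terms? By bond order is meant the Wiberg bond order in the IAO basis, by charge the IAO charge, at B3LYP-D3(BJ)/ma-def2-SVP (with p functions on hydrogen). The saddle point carries an S3-C7 bond order of 0.27 at the transition state and a C7-Br2 bond order of 0.37. S3-C7 has covered 29% of the way to its product bond order, and C7-Br2 has covered 60% of the way to its product bond order. At the transition state, C7-Br2 is further along than S3-C7. The path carries a charge of -0.16 e on Br2 at the reactant end of the path and a charge of -0.67 e on Br2 at the transition state. Partner A has given up 0.26 e of charge at the transition state, and partner B has taken up 0.26 e of charge at the transition state. The path has a single stage. On average the two forming and breaking bonds stand at 44% of their change in bond order at the transition state. For the look of the saddle point as a whole, the blind forecast that the transition state would be central holds: the transition state is central.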